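`CO[C:4](=O)[C@@:1]1(C)[CH:9]=[CH:7][CH:3]=[C:8]1OC(C)C>>CO[C:4](=O)[C@@H:9]1[C:1](C)=[C:8](OC(C)C)[CH:3]=[CH:7]1`

`COC(=O)O[C:8]1=[CH:3][CH:7]=[CH:9][C@:1]1(C)[C:4](=O)OC>>COC(=O)O[C:8]1=[C:1](C)[C@@H:9]([C:4](=O)OC)[CH:7]=[CH:3]1`

Taken from left to right as drawn, the one reaction is a [1,5]-sigmatropic shift of an acyl group around a cyclopentadiene ring and so is the other.

Same in both: the isopropoxy member and the methoxycarbonyloxy member each take one cyclopentadiene molecule to one cyclopentadiene molecule, and the five-membered carbon ring stays intact. On the left-hand side, C1 is the saturated ring carbon: it carries a methyl group and the methyl ester group, whose carbonyl carbon is C4. The ring double bonds there are C9-C7 and C3-C8. On the right-hand side, C9 is the saturated ring carbon: it holds C4 and a hydrogen, and the ring double bonds are C1-C8 and C7-C3. Bond by bond, for both members: C4-C9 forms, C4-C1 breaks, C1-C8 rises to a double bond, C7-C3 rises to a double bond, C9-C7 drops to a single bond, and C3-C8 drops to a single bond. One group separates the members, the group on C8: an isopropoxy group in the one, a methoxycarbonyloxy group in the other. Each is joined to the ring through an oxygen atom. It stands on C8 on both sides. That puts it on an atom whose two ring bonds change, right next to C1, the carbon that gives up C4. C9, the carbon that takes up C4, lies two ring bonds from C8 by way of C1.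

Reaction energies are ranked with their signs, the more negative being the lower, and not ranked at 1.0 kcal/mol or less apart; for both members the reaction energy is taken between the reactant and the product, each at its lowest located minimum, right-hand side less left-hand side; structures are not part of the comparison: reactants and products are those of B3LYP-D3(BJ)/def2-SVP, and so are the harmonic frequencies; only the kind of energy changes; level and medium stay B3LYP-D3(BJ)/def2-SVP and the gas phase; the conditions behind a free energy are an ideal gas at 1 atm for each molecule, and 298.15 K.

For the reaction energy in electronic energy the calculation returns -0.2 kcal/mol for the isopropoxy member and -3.3 kcal/mol for the methoxycarbonyloxy member: the methoxycarbonyloxy member is lower in reaction energy by 3.1 kcal/mol.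

In free energy, -1.4 kcal/mol is computed as the reaction energy of the isopropoxy member, -4.5 kcal/mol as that of the methoxycarbonyloxy member; the methoxycarbonyloxy member's reaction energy is the lower of the two, by 3.1 kcal/mol.

On paper, the methoxycarbonyloxy member's reaction forwards and the isopropoxy member's backwards add up to an exchange, whose energy is the methoxycarbonyloxy member's reaction energy less the isopropoxy member's.

On going from electronic energy to free energy the reaction energy of the isopropoxy member shifts by -1.2 kcal/mol, the one of the methoxycarbonyloxy member by -1.2 kcal/mol: the difference stays at -3.1 kcal/mol, the same to the tenth.

For 126 pairs from 121 reactions of the class, a pair's difference changes by a median of 0.4 kcal/mol, against 0.8 kcal/mol for a reaction energy alone, both as sizes; in eight pairs out of ten the change is 1.1 kcal/mol or less; a lower member can be named in electronic energy in 60 pairs: in free energy the same member is lower in 49, the other in none, and the call is too close in 11; this pair is part of that count.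

If the pair is a new one of this class, the difference in electronic energy serves as the estimate in free energy, to within 1.1 kcal/mol eight times out of ten; the lower member stays the lower in 49 of 60 pairs that can be ranked; one reaction energy alone shifts by 0.8 kcal/mol in the median, at least double the 0.4 kcal/mol of a difference; agreement between the two settings is counted; the accuracy of the harmonic treatment is a separate matter.

In this pair the difference is the same to the tenth at both settings, within the rule's 1.1 kcal/mol; in electronic energy as in free energy, the lower reaction energy belongs to the methoxycarbonyloxy member.

How often such an estimate holds was counted on some computed cases of the class; for further cases it may hold less often.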